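`O=[C:8](O)[O:2][CH:3]=[CH2:4]`

Let us begin at the board with the reactant, `C=[CH:3][O:2][C:8](=O)[OH:9]`. O2 sits between two carbons. On one side is C3, a vinyl carbon with a double bond to the terminal methylene carbon, which we call C4. On the other side is C8, which bears a doubly bonded oxygen and the hydroxyl oxygen O9. C8 therefore has three oxygens around it, O2 among them.

Two channels branch from this one molecule, and we write each out. Channel 1 is `O=[C:8](O)[O:2][CH:3]=[CH2:4]>>O=[C:8](O)[CH2:4][CH:3]=[O:2]`. Here C8-C4 forms and C8-O2 breaks, while C3-O2 rises to a double bond and C3-C4 drops to a single bond. The reacting atoms C8, O2, C3 and C4 form a ring of four atoms at the transition state, and the product is one molecule, `O=CCC(=O)O`.

Channel 2 is `C=[CH:3][O:2][C:8](=O)[OH:9]>>O=[C:8]=[O:2].C=[CH:3][OH:9]`. Here C3-O9 forms, C3-O2 breaks and C8-O9 breaks, while C8-O2 rises to a double bond. Its ring of four atoms at the transition state holds C3, O2, C8 and O9, and the product side is two molecules, `O=C=O` and `C=CO`.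

Let us hear a blind forecast, made from the drawings alone. The forecaster reasoned that the acid carbon would make a poor migrating group toward a carbon terminus in channel 1. The forecaster thought that the lone pairs of the migrating oxygen could engage the vinyl carbon in channel 2. The forecaster expected that the expulsion of a very stable small molecule would pull that transition state down relative to the carbon shift. The forecaster expected that channel 2 would have the lower barrier, and it guessed a figure for the gap.

Unless something else is named, an energy here is an electronic energy at B3LYP-D3/TZVP in the gas phase, and a barrier is counted from the reactant as the data set optimised it on its own. The energies are the RGD1 data set's own, at B3LYP-D3/TZVP; the set assigned each saddle point to its reaction with a trained classifier and reports no path followed from any of them at a DFT level; bond orders and charges are ours, at B3LYP-D3(BJ)/def2-SVP on the data set's geometries. On the two barriers: the blind forecast that channel 2 would have the lower barrier does not hold: the barrier in electronic energy at B3LYP-D3/TZVP in the gas phase (above the reactant as the data set optimised it on its own) on channel 2, 65.9 kcal/mol, is higher than that on channel 1, 58.3 kcal/mol. The blind forecast of 8.0 kcal/mol for the gap by which channel 2 would lie below the other, both barriers taken in electronic energy at B3LYP-D3/TZVP in the gas phase (above the reactant as the data set optimised it on its own), came out 15.6 kcal/mol too large.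

Now we turn to the rings at their saddle points. By bond order is meant the Wiberg bond order in the IAO basis, by charge the IAO charge, at B3LYP-D3(BJ)/def2-SVP on the data set's geometries. For the ring that holds C4, on average the two forming and breaking bonds stand at 43% of their change in bond order at the transition state of channel 1. For the ring that holds O9, on average the three forming and breaking bonds stand at 45% of their change in bond order at the transition state of channel 2.

With both saddle points on the board, we come to the gap between the barriers. The barrier in electronic energy at B3LYP-D3/TZVP in the gas phase (above the reactant as the data set optimised it on its own) of channel 2 lies 7.6 kcal/mol above that of channel 1. No winner is named among these channels: the data set holds further channels from this reactant that are not told here.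

Which features of the two saddle points can we set side by side? We begin with where each one stands between its two sides. The transition state is central in both channels. How evenly do the bonds of each ring change there? The synchronicity at the transition state of channel 1, 0.93, and that at the transition state of channel 2, 0.89, are about the same.

Then we compare the two sides of each equation as a whole. The reaction energy in electronic energy at B3LYP-D3/TZVP in the gas phase (between the molecules of the two sides, each as the data set optimised it on its own) on channel 1, -7.3 kcal/mol, is lower than that on channel 2, -5.2 kcal/mol.

Now we write the charges beside the ring atoms. C8 and O2 stand in both rings. For C8 the calculation finds a charge of 0.60 e on C8 at the transition state of channel 1, beside a charge of 0.65 e on C8 at the transition state of channel 2. O2 comes next. The charge on O2 at the transition state of channel 1, -0.33 e, is more positive than that at the transition state of channel 2, -0.42 e.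

Does the charge on O2 go along with the barrier here?

In this pair the lower barrier in electronic energy at B3LYP-D3/TZVP in the gas phase goes with the less negative charge on O2 at the transition state.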